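Let us start with what is drawn on the board. The starting molecule is `N[NH:9][NH:5][CH2:4][CH:1]=O`: a chain of three nitrogens, N5, N9 and a terminal amino nitrogen, hangs on the methylene carbon C4, and C4 carries the formyl carbon C1. In the labelling of path 2 the same molecule reads `O=[CH:1][CH2:4][NH:5][NH:9][NH2:7]`, with the terminal nitrogen called N7.

Both paths take the formyl carbon off the methylene carbon: C4-C1 breaks in each. The fork lies in which nitrogen receives C1. On path 1, N9-C1 forms and N9-N5 breaks, and we get `[CH2:4]=[NH:5]` and `N[NH:9][CH:1]=O`, both drawn without formal charges. The reacting atoms there form a ring of four atoms at the transition state. On path 2, N7-C1 forms and N9-N7 breaks, and we get `NC=O` beside `[H]/[N:9]=[NH+:5]/[CH2-:4]`, drawn with a positive nitrogen N5 and a negative carbon C4.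

What would one say from the drawings alone? The forecaster reasoned that path 1 delivers only neutral, ordinary fragments, and it reasoned that the small ring was a price worth paying. The forecaster argued that path 2 would have to begin separating charge at its transition state, with no surroundings to soften that. The forecaster thought that the roomier arrangement of atoms on path 2 would recover only a small part of that penalty. The forecaster expected that path 1 would have the clearly lower barrier, by a wide gap.

Now the energies, and a word on convention: unless something else is named, an energy here is an electronic energy at ωB97M-V/def2-TZVP on geometries from B3LYP-D3(BJ)/def2-SVP in the gas phase, and a barrier is counted from the minimum at the reactant end of the path. On the ranking of the two, the blind forecast that path 1 would have the lower barrier does not hold: the barrier in electronic energy above the minimum at the reactant end of the path at ωB97M-V/def2-TZVP//B3LYP-D3(BJ)/def2-SVP in the gas phase on path 2, 44.3 kcal/mol, is lower than that on path 1, 60.7 kcal/mol. As for the size of the difference, the blind forecast of 20.0 kcal/mol for the gap by which path 1 would lie below the other, both barriers taken in electronic energy above the minimum at the reactant end of the path at ωB97M-V/def2-TZVP//B3LYP-D3(BJ)/def2-SVP in the gas phase, came out 36.4 kcal/mol too large. Side by side, the barrier in electronic energy above the minimum at the reactant end of the path at ωB97M-V/def2-TZVP//B3LYP-D3(BJ)/def2-SVP in the gas phase of path 2 lies 16.4 kcal/mol below that of path 1, and path 2 is favoured over path 1, of the paths computed.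

Let us walk into each saddle point. The optimised structure on path 1 has 1.60 Å for N9-C1 and 1.78 Å for C4-C1 and 2.00 Å for N9-N5 at the transition state of path 1. For path 2 we find 1.58 Å for N7-C1 and 1.67 Å for C4-C1 and 1.99 Å for N9-N7 at the transition state of path 2. To ask how far each bond has come we need a measure: the bond orders are of Wiberg's kind, in the IAO basis, at B3LYP-D3(BJ)/def2-SVP. On path 1, N9-C1 has covered 60% of the way to its product bond order at the transition state of path 1, and C4-C1 has covered 37% of the way to its product bond order. The bond between the nitrogens comes next: N9-N5 has covered 58% of the way to its product bond order. On path 2, N7-C1 has covered 60% of the way to its product bond order at the transition state of path 2, and N9-N7 has covered 56% of the way to its product bond order. For the bond that both paths share, the share of its change in bond order that C4-C1 has made at the transition state of path 2, 19%, is smaller than that at the transition state of path 1, 37%. Within path 2, at the transition state of path 2, C4-C1 is less advanced than N7-C1.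

And the products? In the calculation, the reaction energy in electronic energy between the minima at the two ends of the path at ωB97M-V/def2-TZVP//B3LYP-D3(BJ)/def2-SVP in the gas phase on path 2, -8.5 kcal/mol, is higher than that on path 1, -23.7 kcal/mol.

How does the C4-C1 distance at the transition state go with the barrier in this pair?

In this pair the lower barrier in electronic energy above the minimum at the reactant end of the path at ωB97M-V/def2-TZVP//B3LYP-D3(BJ)/def2-SVP in the gas phase goes with the shorter C4-C1 distance at the transition state.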